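What could the forecaster see? Only the drawn structures, the list of bonds that change, the method and the medium. No energy, no distance, no bond order. I start from the same place.

The reactant is `C/[N:2]=[C:5](\O)[CH:7](O)[C:6]#N`. The product is `C[N:2]([C:6]#N)/[C:5](O)=[CH:7]/O`. I read the reactant slowly. N2 carries a methyl group and is doubly bonded to C5. C5 carries a hydroxyl group and is joined to C7. C7 carries a hydrogen, another hydroxyl group and the cyano carbon C6. In the product the cyano group sits on N2. So the cyano group moves from one end of a three-atom unit to the other. N2-C6 forms. C7-C6 breaks. C7-C5 rises to a double bond. C5-N2 drops to a single bond. The reacting atoms N2, C5, C7 and C6 close a ring of four atoms at the transition state. That is all the drawing tells me.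

Now the forecast. The forecaster reasoned that a cyano group should migrate easily, since it could carry negative charge on its migrating carbon. It pictured a transition state with the character of an ion pair. The cyano fragment would drift toward an anion, and the three-atom unit would become a cation. The forecaster thought that this cation should be stabilised by the nitrogen at one end and by both hydroxyl groups, which is probably mistaken: of these, only the hydroxyl group on C7 is well placed to share the positive charge. The forecaster argued that the missing solvent would still make such a charged arrangement costly. From this it expected a barrier that could be climbed.

On geometry the forecaster assumed that the breaking and the forming bond should be of like strength. It thought that reactant and product should be of like stability. So the forecaster expected a central transition state. C6 would hang between C7 and N2 with both contacts stretched, and the contact to C7 would be slightly the longer of the two.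

Now I let the calculation speak. I take geometry before energy. I begin with the new bond. At the saddle point I find an N2-C6 distance of 1.48 Å at the transition state. For the new bond, the forecast of 2.10 Å for N2-C6 was 0.62 Å too long. For scale, the finished bond has an N2-C6 distance of 1.34 Å at the product end of the path.

Next the old bond. It starts from a C7-C6 distance of 1.47 Å at the reactant end of the path. The optimised saddle point has a C7-C6 distance of 1.88 Å at the transition state. The forecast of 2.15 Å for C7-C6 was 0.27 Å too long.

Distances are one measure. Bond orders are another. A definition is due here: by bond order is meant the Wiberg bond order in the IAO basis, by charge the IAO charge, at B3LYP-D3(BJ)/def2-SVP. The saddle point shows a bond order of 0.86 for N2-C6 at the transition state and a bond order of 0.53 for C7-C6. In terms of progress, N2-C6 stands at 72% of its change in bond order, and C7-C6 stands at 49% of its change in bond order. I also note that the two forming and breaking bonds have made 61% of their change in bond order on average. As for the course of events, along the path the bonds change in one stage. Where does the saddle point lie on the way from reactant to product? As to its place on the path, the blind forecast that the transition state would be central does not hold: this is a late transition state.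

The backbone is still to be checked. Here the calculation finds a bond order of 1.10 for C7-C5 at the transition state and a bond order of 1.43 for C5-N2.

Now the energies. The convention comes before any value: barriers are counted from the minimum at the reactant end of the path; unless something else is named they are given in electronic energy, in the gas phase, at ωB97M-V/def2-TZVP//B3LYP-D3(BJ)/def2-SVP. I look at the two ends of the path. Between them lies a reaction energy in electronic energy between the minima at the two ends of the path at ωB97M-V/def2-TZVP//B3LYP-D3(BJ)/def2-SVP in the gas phase that comes to 13.0 kcal/mol. At this level the step is more uphill than the forecaster's guess of like stability implied. The height of the climb is the remaining question. The computed path has a barrier in electronic energy above the minimum at the reactant end of the path at ωB97M-V/def2-TZVP//B3LYP-D3(BJ)/def2-SVP in the gas phase that comes to 62.6 kcal/mol. Set against that value, the blind forecast of 31.0 kcal/mol for the barrier in electronic energy above the minimum at the reactant end of the path at ωB97M-V/def2-TZVP//B3LYP-D3(BJ)/def2-SVP in the gas phase was 31.6 kcal/mol too low.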